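A forecaster saw the drawn structures of this step, the bonds that change, the level and the medium, and it saw no number of the calculation. It could read connectivity, and it could see no energy, no distance and no charge. The step as drawn is `CS[C:2](=[S:1])[O:7][C@@H:5](C)[CH2:3]CCOC(C)=O>>CS[C:2]([SH:1])=[O:7].CC(=O)OCC/[CH:3]=[CH:5]\C`.

As drawn, from left to right, this step is a Chugaev elimination.

On the left, C2 holds S1 by a double bond, O7 by a single bond, and a further sulfur that carries a methyl group. O7 leads to C5, which bears a methyl group, and the neighbouring C3 bears H3 and a chain that ends in the ester group. On the right stand two molecules: a small fragment in which C2 holds O7 by a double bond and S1 carries the former H3, and a cis alkene between C3 and C5. H3-S1 forms, while H3-C3 and C5-O7 break. C3-C5 rises to a double bond, O7-C2 rises to a double bond, and C2-S1 drops to a single bond. S1, C2, O7, C5, C3 and H3 make up the ring of six atoms at the transition state.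

The forecaster reasoned that S1 would take H3 from C3 through this ring as C5-O7 breaks. It expected the barrier to come mainly from the cost of the cyclic arrangement and from the partial loss of the two breaking bonds before the new bonds compensate. The forecaster thought that the methyl group on C5 should make C5-O7 easier to loosen. It judged the chain on C3 to be electronically innocent, and it reasoned that the cis alkene should raise the barrier by bringing the methyl group and the chain to one side. The forecaster reasoned that S1 should be a soft, large acceptor, and that its bond to H3 should be long at the transition state compared with the final bond. It expected H3 to be roughly midway in transit between C3 and S1. It expected the transition state to be central overall.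

The calculation can now be taken point by point, starting with the energy.

The setting, unless another is named: electronic energy, ωB97M-V/def2-TZVP//B3LYP-D3(BJ)/def2-SVP, the gas phase, with a barrier measured from the minimum at the reactant end of the path.

The climb to the saddle point comes out as a barrier of 41.3 kcal/mol at ωB97M-V/def2-TZVP//B3LYP-D3(BJ)/def2-SVP in the gas phase, in electronic energy, above the minimum at the reactant end of the path.

The blind forecast of 36.0 kcal/mol for the barrier in electronic energy above the minimum at the reactant end of the path at ωB97M-V/def2-TZVP//B3LYP-D3(BJ)/def2-SVP in the gas phase proved 5.3 kcal/mol too low.

The two ends of the path are separated by a 10.7 kcal/mol reaction energy at ωB97M-V/def2-TZVP//B3LYP-D3(BJ)/def2-SVP in the gas phase, in electronic energy, between the minima at the two ends of the path.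

The next question is how far each bond has come at the saddle point.

The bond orders are of Wiberg's kind, in the IAO basis and the charges are IAO charges, at B3LYP-D3(BJ)/def2-SVP.

The optimised structure has a bond order of 0.60 for H3-C3 at the transition state, a bond order of 0.29 for H3-S1 and a bond order of 0.24 for C5-O7. Around the ring it also shows a bond order of 1.32 for C3-C5, a bond order of 1.55 for O7-C2 and a bond order of 1.27 for C2-S1. C5-O7 has made 72% of its change in bond order, H3-C3 has made 36% of its change in bond order, and H3-S1 has made 29% of its change in bond order. On average the three forming and breaking bonds stand at 46% of their change in bond order. The blind forecast that the transition state would be central holds: this is a central transition state.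

The path runs in one stage, with a synchronicity of 0.71 at the transition state. At the transition state, C5-O7 is further along than H3-C3, and at the transition state, H3-S1 is less advanced than C5-O7. Along the path H3-C3 lags behind C5-O7, and along the path C5-O7 changes before H3-S1.

The motion across the saddle point has a single imaginary frequency of 374i cm-1. H3-S1 makes up 47% of the stretching of the three forming and breaking bonds in the imaginary mode, H3-C3 makes up 25% of the stretching of the three forming and breaking bonds in the imaginary mode, and C5-O7 makes up 28% of the stretching of the three forming and breaking bonds in the imaginary mode. The four atoms of the syn arrangement span an angle H3-C3-C5-O7 of 19° at the transition state.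

On the charges, the calculation places -0.31 e on O7 at the reactant end of the path and -0.44 e on O7 at the transition state. The same two points of the path carry -0.20 e on S1 at the reactant end of the path and -0.22 e on S1 at the transition state.

That leaves the distances. The path begins with a C5-O7 distance of 1.46 Å at the reactant end of the path, and the saddle point has a C5-O7 distance of 2.17 Å at the transition state. For the migrating hydrogen, the path begins with an H3-C3 distance of 1.10 Å at the reactant end of the path, and the saddle point has an H3-C3 distance of 1.23 Å at the transition state.

The forecast of 1.38 Å for H3-C3 proved 0.15 Å too long.

On the sulfur side, the path ends with an H3-S1 distance of 1.35 Å at the product end of the path, and the saddle point has an H3-S1 distance of 1.85 Å at the transition state.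

The forecast of 1.68 Å for H3-S1 proved 0.17 Å too short.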